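Notes to self on the fork from `CC(=O)O` plus `NC(N)O`. Read the drawings before anything else. In `C[C:4](O)=[O:6]` the carbon C4 carries a methyl group, a hydroxyl group and the doubly bonded oxygen O6. In `N[CH:5](N)O` the carbon C5 carries two amino groups, a hydroxyl group and the hydrogen H5. The second labelling, `C[C:4](=O)[OH:3]`, marks the hydroxyl oxygen of the acid as O3.

Channel 1 is `C[C:4](O)=[O:6].N[CH:5](N)O>>C[C:4](O)([OH:6])[C:5](N)(N)O`. C5-C4 forms, H5-O6 forms, C5-H5 breaks, and C4-O6 drops to a single bond. The product is one molecule, `CC(O)(O)C(N)(N)O`. Channel 2 is `C[C:4](=O)[OH:3].N[CH:5](N)O>>C[C:4](=O)[C:5](N)(N)O.[OH2:3]`. C5-C4 forms again and C5-H5 breaks again. The hydrogen now goes to the hydroxyl oxygen: H5-O3 forms, and C4-O3 breaks. The products are `CC(=O)C(N)(N)O` and water. In both channels the reacting atoms form a ring of four atoms at the transition state.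

What one would say from the drawings alone, as a forecaster did. The forecaster reasoned that the carbonyl oxygen should be the most basic site of the acid, and that hydrogen transfer and carbon-carbon bond formation would cooperate well in channel 1. The forecaster thought that the hydroxyl oxygen would be a poorer place for the hydrogen to land. It reasoned that the carbon-oxygen single bond should be strong, so that channel 2 would carry an extra bond cleavage. The forecaster expected that channel 1 would have the clearly lower barrier.

Conventions for the energies: what follows is electronic energy at B3LYP-D3/TZVP in the gas phase wherever nothing else is named, with each barrier counted from the separate reactants, each as the data set optimised it on its own. The energies are the RGD1 data set's own, at B3LYP-D3/TZVP; the set assigned each saddle point to its reaction with a trained classifier and reports no path followed from any of them at a DFT level; bond orders and charges are ours, at B3LYP-D3(BJ)/def2-SVP on the data set's geometries. On the two barriers side by side: the blind forecast that channel 1 would have the lower barrier does not hold: the barrier in electronic energy at B3LYP-D3/TZVP in the gas phase (above the separate reactants, each as the data set optimised it on its own) on channel 2, 65.7 kcal/mol, is lower than that on channel 1, 68.5 kcal/mol. For the size of the gap, the blind forecast of 12.0 kcal/mol for the gap by which channel 1 would lie below the other, both barriers taken in electronic energy at B3LYP-D3/TZVP in the gas phase (above the separate reactants, each as the data set optimised it on its own), came out 14.8 kcal/mol too large. Stated directly, the barrier in electronic energy at B3LYP-D3/TZVP in the gas phase (above the separate reactants, each as the data set optimised it on its own) of channel 2 lies 2.8 kcal/mol below that of channel 1. Worth a mark in the margin: channel 2 and channel 1 lie too close to name a winner.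

Now the geometries. The optimised saddle point has C5-C4 at 2.24 Å and H5-O6 at 1.22 Å and C5-H5 at 1.49 Å at the transition state of channel 1. Its rival has C5-C4 at 2.22 Å and H5-O3 at 1.22 Å and C5-H5 at 1.49 Å and C4-O3 at 1.83 Å at the transition state of channel 2. Side by side, the two channels are about the same in the C5-C4 distance and the C5-H5 distance, all at the transition state.

Before any word on progress or charge: by bond order is meant the Wiberg bond order in the IAO basis, by charge the IAO charge, at B3LYP-D3(BJ)/def2-SVP on the data set's geometries. In channel 1, C5-H5 is further along than C5-C4 at the transition state of channel 1, and C5-H5 is further along than H5-O6 at the transition state of channel 1. In channel 2, C5-H5 is further along than C5-C4 at the transition state of channel 2, and at the transition state of channel 2, C4-O3 is further along than C5-C4. On position, the transition state is central in both channels.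

Reaction energies next: the reaction energy in electronic energy at B3LYP-D3/TZVP in the gas phase (between the molecules of the two sides, each as the data set optimised it on its own) on channel 1, -7.8 kcal/mol, is lower than that on channel 2, 3.4 kcal/mol.

Then the charges, atom by atom. On the carbon that gives up the hydrogen, the charge on C5 at the transition state of channel 1, 0.18 e, is more negative than that at the transition state of channel 2, 0.23 e. On the hydrogen itself, the charge on H5 at the transition state of channel 2, 0.28 e, is more negative than that at the transition state of channel 1, 0.34 e. The receiving oxygens are O6 with a charge of -0.62 e at the transition state of channel 1 and O3 with a charge of -0.62 e at the transition state of channel 2. On the acid carbon, the charge on C4 at the transition state of channel 1, 0.50 e, is more positive than that at the transition state of channel 2, 0.45 e. Which charge on C4 goes with which barrier?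

In this pair the lower barrier in electronic energy at B3LYP-D3/TZVP in the gas phase goes with the less positive charge on C4 at the transition state.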